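The trifluoroacetyl member is `O=C(C(F)(F)F)[C@:8]1(C(F)(F)F)[CH2:2][C:9](=O)[O:7]1>>O=[C:9]=[CH2:2].O=C(C(F)(F)F)[C:8](C(F)(F)F)=[O:7]` and the 3-chlorophenyl member is `O=[C:9]1[CH2:2][C@@:8](c2cccc(Cl)c2)(C(F)(F)F)[O:7]1>>O=[C:9]=[CH2:2].FC(F)(F)[C:8](c1cccc(Cl)c1)=[O:7]`. Taken from left to right as drawn, the one reaction is a [2+2] cycloreversion of a beta-lactone to a ketene and a carbonyl compound and so is the other.

In both reactions the left-hand side is a beta-lactone, a four-membered ring of three carbon atoms and one oxygen atom. Its ring bonds are C2-C9, O7-C9, C8-O7 and C2-C8; C2 is a methylene carbon, C9 carries the carbonyl oxygen of the lactone, and C8 carries a trifluoromethyl group and one further substituent. The right-hand side of each reaction holds two separate molecules: ketene, with C2 and C9 as its carbon atoms, and a carbonyl compound, with C8 as its carbonyl carbon and O7 as its carbonyl oxygen. In both reactions C2-C8 breaks and O7-C9 breaks. C2-C9 rises to a double bond, and C8-O7 rises to a double bond. The one group that differs is the further substituent on C8: a trifluoroacetyl group, joined through its carbonyl carbon, in the trifluoroacetyl member, and a 3-chlorophenyl group, joined through a ring carbon, in the 3-chlorophenyl member. On the left-hand side this group sits on C8, an atom whose bonds change, next to C2 and O7, with C9 further off. On the right-hand side it sits on C8 again, directly on the carbonyl carbon of the carbonyl compound. Ketene carries no part of it and is the same molecule in both reactions.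

The level B3LYP-D3(BJ)/def2-SVP and electronic energy are common to the four reaction energies; lower means more negative or less positive, and a lower member is named only where the two differ by more than 1.0 kcal/mol; in the solvent model no structure is relaxed again: reactants and products stand as optimised in the gas phase; one definition serves both members: right-hand side less left-hand side, taken between the separate, relaxed molecules of the two sides. For the reaction energy in the gas phase the calculation returns 37.5 kcal/mol for the trifluoroacetyl member and 31.0 kcal/mol for the 3-chlorophenyl member: the 3-chlorophenyl member is lower in reaction energy by 6.5 kcal/mol. In a conductor-like polarizable continuum model of acetonitrile the trifluoroacetyl member shows a reaction energy of 38.3 kcal/mol, the 3-chlorophenyl member one of 31.7 kcal/mol; the two differ by 6.6 kcal/mol, with the 3-chlorophenyl member the lower. The 3-chlorophenyl member's reaction energy less the trifluoroacetyl member's equals the energy of an exchange on paper, in which the 3-chlorophenyl member's reaction runs forwards and the trifluoroacetyl member's backwards. The shifts from the gas phase to the conductor-like model of acetonitrile are +0.8 kcal/mol (the trifluoroacetyl member) and +0.7 kcal/mol (the 3-chlorophenyl member); that takes the difference from -6.5 kcal/mol to -6.6 kcal/mol: a change of 0.1 kcal/mol. Within the class (170 counted pairs from 138 reactions), by size, reaction energies shift by 0.4 kcal/mol in the median and differences change by 0.5 kcal/mol; eight in ten differences change by no more than 1.0 kcal/mol; a lower member can be named in the gas phase in 136 pairs: in the conductor-like model of acetonitrile the same member is lower in 129, the other in none, and the call is too close in 7; this pair is part of that count. If the pair is a new one of this class, the difference in the conductor-like model of acetonitrile can be put equal to the one in the gas phase, a rule that is off by 1.0 kcal/mol or less eight times out of ten; the lower member stays the lower in 129 of 136 pairs that can be ranked; in this class one reaction energy alone shifts no more than a difference changes: 0.4 kcal/mol against 0.5 kcal/mol in the median; whether the continuum model is right in itself, these counts do not say. Held against that rule, this pair's difference changes by 0.1 kcal/mol, within the rule's 1.0 kcal/mol; in the gas phase as in the conductor-like model of acetonitrile, the lower reaction energy belongs to the 3-chlorophenyl member.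

How often such an estimate holds was counted on some computed cases of the class; for further cases it may hold less often.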